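`O=C1CC[N+:5](=[CH2:7])[N-:6]1.FC(F)(F)c1ccc([C:9]#[CH:8])cc1>>O=C1CC[N:5]2[CH2:7][C:9](c3ccc(C(F)(F)F)cc3)=[CH:8][N:6]12`

`O=C1CC[N+:5](=[CH2:7])[N-:6]1.C[Si](C)(C)[C:9]#[CH:8]>>C[Si](C)(C)[C:9]1=[CH:8][N:6]2C(=O)CC[N:5]2[CH2:7]1`

The two reactions shown share their class: either one, taken from left to right as drawn, is a 1,3-dipolar cycloaddition of an azomethine imine to an alkyne.

The single change between the two reactions is the group on C9: a 4-(trifluoromethyl)phenyl group in the 4-(trifluoromethyl)phenyl member, a trimethylsilyl group in the trimethylsilyl member. On the left-hand side of each reaction stand two molecules. One is the azomethine imine, identical in both members: a five-membered ring of a carbonyl carbon, two methylene groups and two adjacent nitrogen atoms. N5 carries the positive formal charge and a double bond to the exocyclic methylene carbon C7; N6 carries the negative formal charge and is bonded to the carbonyl carbon. The other molecule is a terminal alkyne, with C8 bearing hydrogen and C9 bearing the group. The right-hand side of each reaction is one neutral molecule with two five-membered rings that share the nitrogen-nitrogen bond. It has two bonds that the left-hand side lacks: C7-C9 and N6-C8. C7-N5 drops to a single bond, and C9-C8, triple on the left-hand side, is a double bond on the right-hand side. The formal charges on N5 and N6 are gone. The changed group sits directly on C9, an atom whose bonds change, on each side: on an alkyne carbon at the left, on a ring carbon at the right. In the trimethylsilyl member, silicon is the atom attached to C9; in the 4-(trifluoromethyl)phenyl member, a benzene ring carbon is, with the trifluoromethyl group at the para position of that ring.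

Only the medium changes; the reaction energies stay electronic and at B3LYP-D3(BJ)/def2-SVP; a difference of 1.0 kcal/mol or less is too close to call; above that, the lower reaction energy is the more negative or less positive one; right-hand side less left-hand side, taken between the separate, relaxed molecules of the two sides: that is either member's reaction energy; reactants and products keep their gas-phase structures, and the solvent model is applied to these in a single-point calculation.

The 4-(trifluoromethyl)phenyl member has a reaction energy of -62.8 kcal/mol in the gas phase, the trimethylsilyl member one of -56.1 kcal/mol: the 4-(trifluoromethyl)phenyl member is lower in reaction energy by 6.7 kcal/mol.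

In a conductor-like polarizable continuum model of toluene, -58.9 kcal/mol is computed as the reaction energy of the 4-(trifluoromethyl)phenyl member, -51.5 kcal/mol as that of the trimethylsilyl member; the two differ by 7.4 kcal/mol, with the 4-(trifluoromethyl)phenyl member the lower.

The difference, the trimethylsilyl member's reaction energy less the 4-(trifluoromethyl)phenyl member's, is what a formal exchange would cost or give: the trimethylsilyl member's reaction forwards together with the 4-(trifluoromethyl)phenyl member's backwards.

The step from the gas phase to the conductor-like model of toluene changes the reaction energy of the 4-(trifluoromethyl)phenyl member by +3.9 kcal/mol and that of the trimethylsilyl member by +4.6 kcal/mol: the difference goes from +6.7 kcal/mol to +7.4 kcal/mol, a change of 0.7 kcal/mol.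

For this class the count runs over 79 pairs, which draw on 92 reactions: 0.4 kcal/mol is the median size of a difference's change, 2.9 kcal/mol that of a reaction energy's shift; in eight pairs out of ten the change is 1.0 kcal/mol or less; ranking is possible in the gas phase for 55 pairs: in the conductor-like model of toluene the ranking comes out the same in 54, opposite in none, too close to call in 1; that count includes this pair.

Given a further pair from this class, take the difference as it stands in the gas phase and use that value in the conductor-like model of toluene: eight pairs out of ten stay within 1.0 kcal/mol; of the 55 ranked pairs the ranking survives in 54; one reaction energy alone shifts by 2.9 kcal/mol in the median, at least double the 0.4 kcal/mol of a difference; agreement between the two settings is counted; the accuracy of the continuum model is a separate matter.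

Carried over unchanged, this pair's difference would be off by 0.7 kcal/mol, within the 1.0 kcal/mol allowed; in the gas phase as in the conductor-like model of toluene, the lower reaction energy belongs to the 4-(trifluoromethyl)phenyl member.

How often such an estimate holds was counted on some computed cases of the class; for further cases it may hold less often.

On the same geometries the more reliable ωB97M-V/def2-TZVP gives gas-phase reaction energies of -59.7 kcal/mol for the 4-(trifluoromethyl)phenyl member and -53.1 kcal/mol for the trimethylsilyl member.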